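A: Start from the drawing. The reactant is `C=[C:2]1[C-:8](O)[C:6](C)(C)[N@H+:1]1N`, a four-membered ring made of N1, C2, C8 and C6. N1 carries a formal positive charge, a hydrogen and an amino group. C8 carries the formal negative charge and a hydroxyl group. C6 bears two methyl groups, and C2 holds a methylene group outside the ring.

B: And the product?

A: It is `C=[C:2]([C:8](O)=[C:6](C)C)[NH:1]N`, an open chain. N1 stays on C2 and is now neutral, and the formal charges are gone.

B: Which bond has to go to open the ring?

A: N1-C6 breaks. That is the only bond lost as drawn. C8-C6, drawn single in the ring, rises to a double bond in the chain.

B: So the reacting atoms are the ring itself?

A: Yes, at the transition state the reacting atoms form a ring of four atoms: N1, C2, C8 and C6.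

B: Then the question is how high the saddle point lies. What are the conventions for the energies?

A: Here the level is ωB97M-V/def2-TZVP//B3LYP-D3(BJ)/def2-SVP in the gas phase and the energies are given in electronic energy, unless something else is named; a barrier is counted from the minimum at the reactant end of the path.

B: How high is the climb for this ring opening?

A: The calculation finds a barrier of 10.3 kcal/mol in electronic energy above the minimum at the reactant end of the path at ωB97M-V/def2-TZVP//B3LYP-D3(BJ)/def2-SVP in the gas phase.

B: And what does the opening return at the other end of the path?

A: The two minima are separated by a reaction energy of -57.9 kcal/mol in electronic energy between the minima at the two ends of the path at ωB97M-V/def2-TZVP//B3LYP-D3(BJ)/def2-SVP in the gas phase.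

B: Where on the path does the saddle point stand?

A: By its position, this is an early transition state.

B: Now step back. How could the barrier have been estimated from related cases alone? What defines the set?

A: The definition comes next, and then the count.

The members of the class share this much: N1-C6 breaks, and C8-C6 and C8-C2 change their bond order, from one reactant molecule, in the RGD1 data set, computed anew at B3LYP-D3(BJ)/def2-SVP. Nothing else is shared by rule.

The numbers of the class are counted over 33 of the reactions of this class from the RGD1 data set that we have computed anew, drawn by lot, each with a path of our own that joins its two ends.

B: What does that set give as its anchor?

A: Its barriers have a median barrier of the class of 10.2 kcal/mol in electronic energy above the minimum at the reactant end of the path.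

B: How wide is the upper side of the spread?

A: Toward the top stands a 90th-percentile barrier of the class of 16.2 kcal/mol.

B: And the reaction energies of the set?

A: They have a median reaction energy of the class of -50.7 kcal/mol in electronic energy.

B: What did the card say for our ring, and how did it compare with the computed value?

A: Here the class card's estimate of 10.2 kcal/mol for the barrier in electronic energy above the minimum at the reactant end of the path at ωB97M-V/def2-TZVP//B3LYP-D3(BJ)/def2-SVP in the gas phase, made without this reaction, came out 0.1 kcal/mol too low.

B: How good is this way of estimating across the set?

A: Tested on itself, the card shows a mean absolute error of 2.7 kcal/mol for the card's own estimate of the barrier in electronic energy (the median of the other members), each member left out in turn.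

B: How often does it land close?

A: Counted the same way, for 61% of the members the left-out estimate lies within two kcal/mol of the calculated barrier.

B: Last, the geometry. How long is the breaking bond at the saddle points of the set?

A: The card has a median N1-C6 length of 1.83 Å at the transition states of the class, with a 10th-percentile N1-C6 length of 1.73 Å.

B: And for our own saddle point?

A: The optimised structure has N1-C6 measuring 1.85 Å at the transition state, and the class card's estimate of 1.83 Å for N1-C6 at the transition state, made without this reaction, came out 0.02 Å too short.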